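`Cn1cc(C(F)(F)F)[n:4][c:6]1[N:5]=[N+:8]=[N-:2]>>Cn1cc(C(F)(F)F)[n:4]2[c:6]1[n:5][n:8][n:2]2`

`Cn1cc(OC(F)(F)F)[n:4][c:6]1[N:5]=[N+:8]=[N-:2]>>Cn1cc(OC(F)(F)F)[n:4]2[c:6]1[n:5][n:8][n:2]2`

As drawn, from left to right, either reaction is an azide-tetrazole ring closure.

Same in both: an imidazole ring of five atoms, with a methyl group on one ring nitrogen and an azide chain on the ring carbon between the two ring nitrogens. The reacting atoms are the same too: C6 carries the chain N5, N8, N2, and N4 is the ring nitrogen bonded to C6 that has no methyl group. In the trifluoromethyl member and the trifluoromethoxy member alike, one bond forms, N4-N2, and no bond breaks as drawn. C6-N5 gains double-bond character. In each azide, N8 carries a formal plus charge and N2 a formal minus charge; neither product is drawn with formal charges. The one change is the group on the ring carbon bonded to N4: a trifluoromethyl group, attached through its carbon, in the trifluoromethyl member, and a trifluoromethoxy group, attached through its oxygen, in the trifluoromethoxy member. So the changed group stands next to N4, an atom that gains a bond. Each product is a fused bicycle, with the group still on the same ring carbon. Its new tetrazole ring has five atoms, four of them nitrogen, and shares one edge with the imidazole ring.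

Either member's barrier starts from the reactant at its lowest located minimum; a gap is called only where it is larger than 1.0 kcal/mol; no structure is optimised anew in the solvent model: the geometries are the gas-phase ones; the kind of energy and the level stay the same throughout: electronic energy, at B3LYP-D3(BJ)/def2-SVP.

The trifluoromethyl member comes to a barrier of 27.6 kcal/mol in the gas phase, the trifluoromethoxy member to one of 28.9 kcal/mol; the trifluoromethyl member's is the lower by 1.3 kcal/mol.

The trifluoromethyl member's barrier stands at 27.2 kcal/mol and the trifluoromethoxy member's at 28.1 kcal/mol in a conductor-like polarizable continuum model of acetonitrile, a gap of 0.9 kcal/mol: too close to call.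

Going from the gas phase to the conductor-like model of acetonitrile, the barrier of the trifluoromethyl member moves by -0.4 kcal/mol, that of the trifluoromethoxy member by -0.8 kcal/mol; the gap between the two, counted as the trifluoromethoxy member's barrier less the trifluoromethyl member's, changes from +1.3 kcal/mol to +0.9 kcal/mol, by 0.4 kcal/mol.

Across 424 counted pairs of 368 reactions in this class, by size, the median move is 1.0 kcal/mol for a barrier and 0.3 kcal/mol for a gap, and eight gaps of ten move by 0.5 kcal/mol or less; 82 of the pairs have a gap that is called in the gas phase: in the conductor-like model of acetonitrile the order is kept in 59 of these, turned round in none and too close to call in 23; the count takes in this pair too.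

If a further pair of this class is in question, take the gap in the gas phase as the estimate of the gap in the conductor-like model of acetonitrile, usually to within 0.5 kcal/mol; the barriers themselves move at least twice as far: 1.0 kcal/mol in the median against 0.3 kcal/mol; these numbers are on the change of medium alone, not on how true the continuum model is.

For this pair the gap's move is 0.4 kcal/mol: within the 0.5 kcal/mol that covers eight cases of ten; the pair's order, called in the gas phase, comes too close to call in the conductor-like model of acetonitrile.

How often such an estimate holds was counted on some computed cases of the class; for further cases it may hold less often.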